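On seeing `CC(C)[O-]` beside `CCBr`, the forecaster thought of a bimolecular elimination in which an alkoxide base takes a proton from the carbon next to the one that bears bromine. The labelled reaction is `CC(C)[O-:5].[CH3:1][CH2:8][Br:9]>>CC(C)[OH:5].[CH2:1]=[CH2:8].[Br-:9]`. As drawn, O5-H1 forms, H1-C1 breaks and C8-Br9 breaks, and the two carbon atoms end up as the alkene. The forecaster reasoned that the anti arrangement would let the electrons of the breaking carbon-hydrogen bond flow toward the carbon that gives up bromide. The forecaster judged that nothing on the primary bromide would stabilise negative charge on one carbon or positive charge on the other. A transition state with both bonds partly broken at once was therefore expected. The forecaster assumed that a polar medium would stabilise the localised charge on oxygen at the start, and it reasoned that this would make the climb from the complex of the two molecules costlier. The proton was expected to stand roughly midway between carbon and oxygen at the saddle point. The forecaster weighed a fairly strong base and a good leaving group against two unstabilised carbons, and it concluded that the transition state would be central.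

The names used from here on need fixing: partner A is `CC(C)[O-:5]`, which bears O5, and partner B is `[CH3:1][CH2:8][Br:9]`, which bears C1, H1, C8 and Br9. The optimised saddle point has the anti shape, with an angle O5-H1-C1 of 177° at the transition state and an angle H1-C1-C8-Br9 of 178° at the transition state. The bond to the base comes next, and the calculation finds O5-H1 measuring 1.43 Å at the transition state, against O5-H1 measuring 0.98 Å at the product end of the path. The blind forecast of 1.25 Å for O5-H1 at the transition state was 0.18 Å too short. The bond that gives up the proton starts with H1-C1 measuring 1.11 Å at the reactant end of the path, and the saddle point has H1-C1 measuring 1.27 Å at the transition state. The forecast of 1.35 Å for H1-C1 was 0.08 Å too long, which counts as a hit. The leaving group is described by C8-Br9 measuring 2.00 Å at the reactant end of the path and C8-Br9 measuring 2.33 Å at the transition state.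

How much bonding do these lengths stand for? A convention is needed here: bond orders are Wiberg bond orders in the IAO basis and charges are IAO charges, at B3LYP-D3(BJ)/ma-def2-SVP (no p functions on hydrogen). In the computed structure, the bond order of H1-C1 at the transition state, 0.58, and that of C8-Br9, 0.57, are about the same. The new bond to oxygen appears as O5-H1 with a bond order of 0.30 at the transition state, and the carbon-carbon link as C1-C8 with a bond order of 1.28. The bromine atom carries a charge of -0.15 e on Br9 at the reactant end of the path and a charge of -0.52 e on Br9 at the transition state, while the oxygen atom carries a charge of -1.01 e on O5 at the reactant end of the path and a charge of -0.81 e on O5 at the transition state. Along the reaction coordinate, along the path the bonds change in one stage, and along the path H1-C1 and O5-H1 change together. Expressed as progress, on average the three forming and breaking bonds stand at 38% of their change in bond order at the transition state. On the position of the saddle point, the blind forecast that the transition state would be central does not hold: the saddle point is early.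

The remaining question is the height of the barrier. For the energies, what follows is electronic energy at ωB97M-V/def2-TZVP on geometries from B3LYP-D3(BJ)/ma-def2-SVP (no p functions on hydrogen) in a conductor-like polarizable continuum model of acetonitrile wherever nothing else is named, with each barrier counted from the complex of the two partners; the geometries were optimised in that medium too. The cost of bending each molecule into its saddle-point geometry comes out as follows: the electronic distortion energy of partner B at B3LYP-D3(BJ)/ma-def2-SVP (no p functions on hydrogen) in a conductor-like polarizable continuum model of acetonitrile, 16.7 kcal/mol, is larger than that of partner A, 0.3 kcal/mol. The end of the path lies at a reaction energy of -38.7 kcal/mol in electronic energy between the minima at the two ends of the path at ωB97M-V/def2-TZVP//B3LYP-D3(BJ)/ma-def2-SVP (no p functions on hydrogen) in a conductor-like polarizable continuum model of acetonitrile. The climb itself comes out as a barrier of 12.9 kcal/mol in electronic energy above the complex of the two partners at ωB97M-V/def2-TZVP//B3LYP-D3(BJ)/ma-def2-SVP (no p functions on hydrogen) in a conductor-like polarizable continuum model of acetonitrile. Against that value, the blind forecast of 23.0 kcal/mol for the barrier in electronic energy above the complex of the two partners at ωB97M-V/def2-TZVP//B3LYP-D3(BJ)/ma-def2-SVP (no p functions on hydrogen) in a conductor-like polarizable continuum model of acetonitrile was 10.1 kcal/mol too high.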